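The step is drawn here: `[Pd+:3]<-1(<-[P:4](CCC[P:1]1(C)C)(C)C)[C@@H:5]([CH2:6]c1nc(c2c(n1)n(cn2)[C@@H]1O[C@H](CO)[C@H](C1)O)NC1CC1)C(OC)=O>>[PdH+:3]<-1<-2(<-[P:4](C)(CCC[P:1]2(C)C)C)<-[CH:6](=[CH:5]1C(OC)=O)c1nc2c(ncn2[C@H]2C[C@@H]([C@H](O2)CO)O)c(NC2CC2)n1`

An arrow in the drawing marks a ligand atom that lends electrons to the metal, and neighbouring carbons with arrows are held side-on as one unit. At one end of the starting form stands a five-membered sugar ring with a hydroxyl and a hydroxymethyl group, joined through a ring nitrogen to the five-membered ring of a purine. The six-membered ring of that purine carries a cyclopropylamino group on the carbon beside the ring fusion, and the carbon between its two nitrogens holds C6. C6 leads to C5, which bears a methyl ester and a bond to Pd3. The ligands on Pd3 at the start include bis(dimethylphosphino)propane. Its carbon chain closes a six-membered ring with Pd3 through P1 and P4. The source of energies and geometries is OrbMol v2, which is a neural network potential. Around Pd3 in the starting form stand P1, P4 and C5, and the methyl ester stays on C5 throughout the step. The complex is a cation with one charge, taken without a counterion. At the start H6 and C6 are held by Pd3 in an agostic contact, which the drawing leaves out. In the drawing Pd3-H6 forms while C6-H6 breaks; C6 joins Pd3 as part of the bound alkene. The change drawn is a beta-hydride elimination at cationic palladium. At the start C5 stands across Pd3 from P1, at the end the former H6 from P4; forms with the ligands rearranged were left out.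

The forecaster, given the kind of step, the drawing and a short note on the start and no number, began from the agostic cation, reasoning that the stretched C6-H6 bond already leaned on the electron-poor palladium and that most of the cost of bringing the hydrogen over had been paid. The remaining step, it judged, had to be short and its barrier small. It took the chelating diphosphine for a strong donor with small methyl groups and little crowding, which helped the metal accept a hydride and kept the square-plane geometry easy to hold. It reasoned that the ester on C5 strengthened the bond from palladium to carbon and left the alkene electron-poor, a weaker donor but a reasonable acceptor of back-donation, while the purine on C6 conjugated with the forming double bond and stabilised it at the price of bulk beside the metal. As the hydride was to end up opposite a phosphine, an arrangement it judged unfavourable to both partners, it placed the alkene hydride somewhat above the agostic form, though only modestly, with conjugation offsetting part of the cost, and it took the reverse insertion to be almost without barrier. It pictured a late saddle point resembling the hydride structure, with Pd3-H6 almost a full bond, slightly longer than a terminal hydride, and C6-H6 well stretched.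

The calculation tracks the hydrogen first. C6-H6 is 1.20 Å in the reactant form and 1.70 Å at the transition state. For C6-H6 at the transition state the guess stood at 1.52 Å, 0.18 Å too short. At the transition state Pd3-H6 is 1.59 Å, in the product form 1.57 Å. The guess for Pd3-H6 at the saddle, 1.61 Å, proved 0.02 Å too long. The carbon frame follows the same passage. In the reactant form Pd3-C6 is 2.30 Å, at the saddle point 2.25 Å. Pd3-C5 moves from 2.06 Å through 2.17 Å at the saddle to 2.29 Å. C5-C6 goes from 1.49 Å through 1.41 Å in the transition state to 1.37 Å. The phosphorus atoms of the chelate move as well. Pd3-P4 passes from 2.25 Å in the reactant form to 2.32 Å at the transition state and to 2.36 Å in the product form. Pd3-P1 goes from 2.33 Å through 2.28 Å in the transition state to 2.24 Å. At the end the two groups on the bound alkene stand on opposite sides of the double bond.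

OrbMol v2 aims to copy ωB97M-V/def2-TZVPD; a small network trained at this level on like steps corrected its electronic energies. The energies that follow carry that correction. The zero is the starting minimum, with gas-phase electronic energy. The computation gives a climb of 4.1 kcal/mol to the saddle point. The barrier is that of one initial conformer. On the barrier the forecaster named 6.0 kcal/mol, which is 1.9 kcal/mol too high. The step ends 1.6 kcal/mol above its start. The guess for end minus start, 4.0 kcal/mol, lay 2.4 kcal/mol too high. One barrier of the step, forward or back, is near the error of the method. Electronic energies include no zero-point energy, while a hydrogen moves in this step.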